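A methoxy group on one side and a bromine atom on the other are the groups that stand next to the reacting atoms in `CO[CH:6]=[C:8]=O.BrC=[C:9]=[O:4]>>CO[C@H:6]1[C:8](=O)[O:4]/[C:9]1=C/Br`. As drawn, from left to right, this step is a [2+2] cycloaddition of two ketenes to a 4-alkylidene beta-lactone (the diketene type). The left-hand partner, `CO[CH:6]=[C:8]=O`, is a ketene whose terminal carbon C6 carries the methoxy group, attached through its oxygen, and one hydrogen. C6 is double-bonded to C8, the central carbon of this ketene, and C8 carries a doubly bonded oxygen on its other side. The right-hand partner, `BrC=[C:9]=[O:4]`, is a ketene as well. Its central carbon C9 is double-bonded to O4 on one side and, on the other, to a terminal carbon that carries the bromine atom and one hydrogen. Each ketene offers two double bonds as drawn, and one from each takes part: the carbon-carbon double bond of the methoxy ketene and the carbon-oxygen double bond of the bromo ketene. Two bonds form. C6-C9 forms between the methoxy-bearing carbon of one ketene and the central carbon of the other. C8-O4 forms between the central carbon of the methoxy ketene and the oxygen of the bromo ketene. The two central carbons thus take different new partners, carbon at C9 and oxygen at C8. C6-C8 drops to a single bond, and C9-O4 drops to a single bond. All atoms of both ketenes remain in the product. The product `CO[C@H:6]1[C:8](=O)[O:4]/[C:9]1=C/Br` holds a new four-membered ring of three carbons and one oxygen. C6 now bears the methoxy group and its hydrogen, with a configuration fixed in the drawing. C8 keeps its doubly bonded oxygen, and C9 keeps its double bond to the bromine-bearing carbon, with a geometry also fixed in the drawing.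

B3LYP-D3(BJ)/def2-SVP for energies, geometries and harmonic frequencies alike, ideal gases at 298.15 K and 1 atm each; in this class two molecules meet at the saddle point, and barriers count from the separated molecules. The Gibbs free energy of activation is the electronic barrier plus the changes in zero-point energy and thermal enthalpy, plus the entropy term, which is minus the temperature times the change in entropy. 9.0 kcal/mol in electronic energy, 23.0 kcal/mol in free energy: a correction of +14.0 kcal/mol. By itself the entropy term is +13.3 kcal/mol: two molecules that moved freely are one unit at the saddle point, and that motion is now vibration. 272 reactions of the class are counted: their median correction is +14.0 kcal/mol, and four of five run from +13.1 kcal/mol to +14.9 kcal/mol; here it lies inside that range. A margin of 0.9 kcal/mol around the electronic barrier plus 14.0 kcal/mol took in at least four in five of these reactions: keep it for a further reaction. 9.0 kcal/mol plus 14.0 kcal/mol makes 23.0 kcal/mol; computed: 23.0 kcal/mol; the gap, 0.0 kcal/mol, lies inside the margin.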